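`CC(=O)/[CH:6]=[S+:5]/[O-:3].C[C:7](C)=[CH:2]CC#N`

The question is to follow this step along its path, from the two reactants to the product, and to state its barrier and its reaction energy. The bonds change in a ring of five atoms, C6, S5, O3, C2 and C7, which the drawn reaction shows with its labels: `CC(=O)/[CH:6]=[S+:5]/[O-:3].C[C:7](C)=[CH:2]CC#N>>CC(=O)[C@@H:6]1[S:5][O:3][C@H:2](CC#N)[C:7]1(C)C`. The step drawn here, read from left to right, is a 1,3-dipolar cycloaddition of a sulfine (a thiocarbonyl oxide) to an alkene. This sulfine has two forms, and this step starts from the one with the larger group on carbon across from the oxygen; its barrier and reaction energy count from that form alone.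

In the sulfine `CC(=O)/[CH:6]=[S+:5]/[O-:3]`, C6 carries the acetyl group and a hydrogen, and it is doubly bonded to S5. S5 bears the formal positive charge and is singly bonded to O3, which bears the formal negative charge. In the alkene `C[C:7](C)=[CH:2]CC#N`, C7 carries two methyl groups and C2 carries a hydrogen and the cyanomethyl group; these two carbons are doubly bonded. Two new bonds must form: C6-C7 closes one side of the ring, and O3-C2 closes the other. C6-S5 drops to a single bond, and C7-C2 drops to a single bond. The product `CC(=O)[C@@H:6]1[S:5][O:3][C@H:2](CC#N)[C:7]1(C)C` holds a ring in which S5 is bonded to O3 and to C6, and C7, with its two methyl groups, stands beside C2. The acetyl group stays on C6, the cyanomethyl group on C2. The transition state is endo, with the carbonyl of the acetyl group s-trans to the reacting C6-S5 double bond.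

For what comes next, unless something else is named, an energy here is an electronic energy at B3LYP-D3(BJ)/def2-SVP in the gas phase and a barrier is counted from the complex of the two partners. For the bonds, the bond orders are of Wiberg's kind, in the IAO basis.

C6-C7 and O3-C2 are the two distances to watch. At 2% of the stretch of the path in which the bonds change, the electronic energy at B3LYP-D3(BJ)/def2-SVP in the gas phase is 6.3 kcal/mol above the complex of the two partners, with C6-C7 at 2.73 Å (bond order 0.06), O3-C2 at 2.54 Å (0.06).

Where does the transition state lie? The transition state is reached at 46% of the stretch of the path in which the bonds change.

And by the bond orders of C6-C7 and O3-C2, is it early or late? The two forming bonds have made 36% of their change in bond order at the transition state, on average: by that measure (under 40% early, over 60% late) it is early; where it lies on the way, in per cent of the stretch, is another measure.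

How high is the barrier? The calculation gives a barrier of 15.4 kcal/mol in electronic energy above the complex of the two partners at B3LYP-D3(BJ)/def2-SVP in the gas phase. Beside it stands a barrier of 24.6 kcal/mol in electronic energy above the complex of the two partners at ωB97M-V/def2-TZVP//B3LYP-D3(BJ)/def2-SVP in the gas phase. The path has a single stage.

C6-C7 and O3-C2 are again the bonds to look at. At 74% of the stretch of the path in which the bonds change, the electronic energy at B3LYP-D3(BJ)/def2-SVP in the gas phase is 3.1 kcal/mol above the complex of the two partners, with C6-C7 at 1.98 Å (bond order 0.71), O3-C2 at 1.79 Å (0.73). In the calculation, from the point at 74% of that stretch the energy has 37.3 kcal/mol yet to fall to the minimum at the product end of the path. The step has a -34.2 kcal/mol reaction energy in electronic energy between the minima at the two ends of the path at B3LYP-D3(BJ)/def2-SVP in the gas phase. A basis as small as def2-SVP describes oxidised sulfur poorly. On the same geometries the more reliable ωB97M-V/def2-TZVP gives this step a reaction energy of -30.9 kcal/mol.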